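In `Brc1ccc([N:2]=[C:10]=[N:3]c2ccc(Br)cc2)cc1.[O:4]=[CH:8][OH:6]>>Brc1ccc([NH:2]/[C:10](=[N:3]/c2ccc(Br)cc2)[O:4][CH:8]=[O:6])cc1`, the bonds to be made are N2-H6 and C10-O4, and the bond to be broken is O6-H6.

As drawn, from left to right, this step is an addition of a carboxylic acid to a carbodiimide over a ring of six, giving the O-acylisourea.

What are the two molecules on the left? The carbodiimide is a chain of three atoms, N2, C10 and N3, joined by two double bonds, with C10 at its centre and bonded to no other atom. N2 and N3 each carry a phenyl ring, and each ring has a bromine atom para to that nitrogen. The acid is formic acid: C8 bears one hydrogen, a double bond to O4 and a single bond to O6, and O6 holds H6.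

Which atom goes to which partner? H6 passes from O6 to N2. The oxygen that bonds to C10 is O4, the one drawn double to C8 on the left.

Which drawn bonds change their order? N2-C10 drops to a single bond. O4-C8 drops to a single bond, and C8-O6 rises to a double bond.

What stands on the right? One carbodiimide and one acid give one product, with nothing split off, and no atom carries a formal charge on either side. In the O-acylisourea, C10 has three neighbours: N2, O4, and N3, to which it is drawn double. N2 bears the former H6, its bromophenyl ring and C10, while N3 bears its ring and C10 and has no hydrogen. O4 links C10 to C8, and C8, with its hydrogen and O6, forms a formyl group on that oxygen.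

Both levels are run on one set of geometries, from B3LYP-D3(BJ)/def2-SVP; reaction energies are differences between the separate, relaxed molecules of the two sides; electronic energies in the gas phase are used throughout. This step's reaction energy reads -13.0 kcal/mol at B3LYP/def2-SVP and -18.7 kcal/mol at B3LYP-D3(BJ)/def2-SVP: the reaction energy shifts by -5.7 kcal/mol. Over 71 counted steps of this class, shifts run from -6.2 kcal/mol to -4.8 kcal/mol in eight cases of ten, with a median of -5.4 kcal/mol; this step is among those counted and lies inside that span. For a further step in this class, its reaction energy at B3LYP/def2-SVP less 5.4 kcal/mol stands for the one at B3LYP-D3(BJ)/def2-SVP; 0.8 kcal/mol is the margin, that span's farthest reach from its median; the margin tells how well the one level can stand in for the other in this class, not how accurate either is. For this step the rule yields -13.0 kcal/mol less 5.4 kcal/mol, that is -18.4 kcal/mol; at B3LYP-D3(BJ)/def2-SVP the calculation gives -18.7 kcal/mol, 0.3 kcal/mol away, inside the margin; if the 5.4 kcal/mol is left out, the gap comes to 5.7 kcal/mol.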